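The forecaster could see the structures, the bonds that change, the level and the medium, but it could see no number from the calculation. The step as drawn is `COC[c:2]1[n:5][n:8][cH:10][n:4][n:6]1.[CH:9]#[CH:1]>>COC[C@:2]12[N:5]=[N:8][C@H:10]([N:4]=[N:6]1)[CH:1]=[CH:9]2`. As drawn, from left to right, this step is a Diels-Alder reaction of an azine with an alkyne. Partner A is `COC[c:2]1[n:5][n:8][cH:10][n:4][n:6]1`, which bears C2, N4, N5, N6, N8 and C10, and partner B is `[CH:9]#[CH:1]`, which bears C1 and C9.

Partner A is a six-membered ring of four nitrogens and two carbons. The two ring carbons sit across from each other, C2 with the methoxymethyl group and C10 with a hydrogen. Partner B is a bare two-carbon unit joined by a triple bond, with a hydrogen on each end. Two bonds form, C2-C9 and C10-C1. In the drawn product C2 and C10 are the bridgeheads of a bicycle: one bridge runs through N5 and N8, one through N6 and N4, and one through C9 and C1. As drawn, N5-N8 and N6-N4 each rise to a double bond, while C2-N5, C2-N6, N8-C10 and N4-C10 each drop to a single bond. C9-C1 goes from a triple to a double bond.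

The forecaster reasoned that the nitrogen-rich ring would act as the electron acceptor and that plain acetylene would be a weak donor. The forecaster thought this pairing would be mismatched and that the climb should be hard compared with an electron-rich partner. The forecaster also expected acetylene to pay for bending out of its straight line, and that bending should add to the cost.

For the two forming bonds, the forecaster reasoned that the methoxymethyl group would get in the way at C2 and that C10 should be the more open end. The forecaster expected C10-C1 to be shorter than C2-C9 at the transition state. The forecaster judged that both forming bonds would still be long and acetylene only partly bent at that point. The forecaster reasoned that the ring would by then have given up much of its flatness. The forecaster concluded that the transition state would be central, neither early nor late.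

Now for the calculation. Here the level is M06-2X/def2-TZVP//B3LYP-D3(BJ)/def2-SVP in the gas phase, energies are told in enthalpy and a barrier is measured from the complex of the two partners, save where something else is named. A chemist starts with the orbitals at the edge of each partner. Partner A has the HOMO of partner A at -6.7 eV at B3LYP-D3(BJ)/def2-SVP and the LUMO of partner A at -3.2 eV at B3LYP-D3(BJ)/def2-SVP. Partner B comes with the HOMO of partner B at -8.0 eV at B3LYP-D3(BJ)/def2-SVP and the LUMO of partner B at 1.0 eV at B3LYP-D3(BJ)/def2-SVP. The gap from the HOMO of partner A to the LUMO of partner B at B3LYP-D3(BJ)/def2-SVP, 7.6 eV, is larger than the gap from the HOMO of partner B to the LUMO of partner A at B3LYP-D3(BJ)/def2-SVP, 4.8 eV.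

How high is the climb? The calculation gives a 17.5 kcal/mol barrier in enthalpy above the complex of the two partners at M06-2X/def2-TZVP//B3LYP-D3(BJ)/def2-SVP in the gas phase. The blind forecast of 25.0 kcal/mol for the barrier in enthalpy above the complex of the two partners at M06-2X/def2-TZVP//B3LYP-D3(BJ)/def2-SVP in the gas phase lies 7.5 kcal/mol over the calculated value. The step as a whole comes with a reaction energy of -36.2 kcal/mol in enthalpy between the minima at the two ends of the path at M06-2X/def2-TZVP//B3LYP-D3(BJ)/def2-SVP in the gas phase. Between the two ends, the path runs in one stage.

Next come the two new carbon-carbon bonds. The finished bicycle has C2-C9 measuring 1.49 Å at the product end of the path and C10-C1 measuring 1.49 Å. Back at the saddle point, the optimised structure has C2-C9 measuring 2.19 Å at the transition state. The forecast of 2.33 Å for C2-C9 is 0.14 Å longer than the calculated value and counts as a hit. On the C10 side the structure shows C10-C1 measuring 2.15 Å. The forecast of 2.22 Å for C10-C1 is 0.07 Å longer than the calculated value and counts as a hit. C10-C1 at the transition state, 2.15 Å, is shorter than C2-C9, 2.19 Å.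

For a scale, by bond order is meant the Wiberg bond order in the IAO basis, by charge the IAO charge, at B3LYP-D3(BJ)/def2-SVP. The pair of new bonds shows a C2-C9 bond order of 0.31 at the transition state and a C10-C1 bond order of 0.34. The old ring bonds at C2 show a C2-N6 bond order of 1.24 and a C2-N5 bond order of 1.24. Those at C10 show an N4-C10 bond order of 1.25 and an N8-C10 bond order of 1.26. The two nitrogen-nitrogen bonds show an N6-N4 bond order of 1.60 and an N5-N8 bond order of 1.59. The carbon-carbon bond of partner B has a C9-C1 bond order of 2.55. C2-C9 stands at 30% of its change in bond order, and C10-C1 stands at 32% of its change in bond order. The two forming bonds have made 31% of their change in bond order on average. C10-C1 and C2-C9 are about equally far along at the transition state, with a synchronicity of 0.96 at the transition state. The blind forecast that the transition state would be central does not hold: this is an early transition state.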